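The groups on the reacting atoms can be read from the step as drawn, `C[N:8]([N:1]=[C:7]=O)[CH:2]=O>>C[N:8]1[C:7](=O)[N:1]1[CH:2]=O`. By its class are meant the steps of two public data sets, computed anew, that share its pattern of bonds formed, broken and changed in order between the same elements. The reactant is an open-chain molecule built on two linked nitrogen atoms. N8 has three neighbours: a methyl group, the formyl carbon C2 and N1. C2 bears one hydrogen and a doubly bonded oxygen, and with N8 it makes up a formamide unit. N1 has two neighbours, N8 by a single bond and C7 by a double bond. C7 is the central carbon of an isocyanate group, doubly bonded to N1 on one side and to its oxygen on the other. Neither nitrogen carries a hydrogen, and the one hydrogen near the reacting atoms is the one on C2. Four bonds change in this step, and all of them lie among N8, N1, C2 and C7. N8-C2 breaks, which takes the formyl group off N8. C2-N1 forms, which puts that group on the neighbouring nitrogen. N8-C7 forms, joining the methyl-bearing nitrogen to the isocyanate carbon. N1-C7 drops to a single bond. The nitrogen-nitrogen bond stands on both sides of the arrow, and so does the carbon-oxygen double bond of each carbonyl group. At the saddle point the reacting atoms form a ring of four atoms. New in the product is a three-membered ring of N8, N1 and C7, a diaziridinone: N8 now bears the methyl group, N1 the formyl group, and C7 remains a carbonyl carbon inside the ring. The drawn structures leave open how the four changes are timed against one another. Counted from the minimum at the reactant end of the path: electronic energies, gas phase, geometries from B3LYP-D3(BJ)/def2-SVP throughout. The barrier of this step: 56.7 kcal/mol at M06-2X/def2-TZVP; 56.4 kcal/mol at ωB97M-V/def2-TZVP; the move, -0.3 kcal/mol. Over 101 steps of the class, computed alike, that change has a median of -0.8 kcal/mol; its middle eight tenths run from -1.9 kcal/mol to +0.4 kcal/mol: this step lies inside that span. For a next step of this class computed alike: add the class's median to the barrier at M06-2X/def2-TZVP and allow for 1.2 kcal/mol: in eight of ten or more of these steps the sum lay that near the barrier at ωB97M-V/def2-TZVP. For this step too the sum came within the allowance: 55.9 kcal/mol, 0.5 kcal/mol from its barrier at ωB97M-V/def2-TZVP; taken as it is, the barrier at M06-2X/def2-TZVP misses that at ωB97M-V/def2-TZVP by 0.3 kcal/mol; this step is itself among the 101 steps counted.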